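In `C[Si](C)(C)C[CH2:7][C:5][O:9]C>>C[Si](C)(C)C/[CH:7]=[CH:5]\[O:9]C`, H7-C5 forms. In the same step, H7-C7 breaks. As drawn, from left to right, this step is a 1,2-shift of hydrogen in a singlet carbene. The carbene centre in the reactant is C5. It carries two substituents and bears no hydrogen: C7 on one side and O9 on the other. O9 bears a methyl group, so C5 carries a methoxy group. C7 is a methylene carbon. It bears H7, a second hydrogen that keeps its bond to C7 throughout the step, and a further methylene group. That further methylene group links C7 to silicon, and the silicon bears three methyl groups, so the substituent on C7 is a trimethylsilylmethyl group. The silicon atom stands two bonds from C7 and three bonds from C5. Neither structure holds a ring or a formal charge, and the two are isomers, each with seven carbon atoms, one silicon atom and one oxygen atom. C7 and C5 are directly bonded in the reactant, so H7 passes between neighbouring atoms. The silicon substituent and the methyl group on O9 are drawn alike on both sides. C7-C5, a single bond in the reactant, rises to a double bond. O9-C5 is drawn as a single bond on both sides. In the product, C5 bears the former H7 and the methoxy group, C7 bears its second hydrogen and the trimethylsilylmethyl group, and these two groups are drawn cis across the new double bond. Both barriers are electronic energies in the gas phase, counted from the reactant at its lowest located minimum, on geometries from B3LYP-D3(BJ)/def2-SVP. This step's barrier is 18.4 kcal/mol at B3LYP-D3(BJ)/def2-SVP and 19.4 kcal/mol at B3LYP-D3(BJ)/def2-TZVP: it moves by +1.0 kcal/mol. Of its class 117 steps are computed alike: for them that move has a median of +1.0 kcal/mol, and eight of ten lie between +0.3 kcal/mol and +1.8 kcal/mol: this step lies inside that span. For a next step of this class computed alike: add the class's median to the barrier at B3LYP-D3(BJ)/def2-SVP and allow for 0.8 kcal/mol: in eight of ten or more of these steps the sum lay that near the barrier at B3LYP-D3(BJ)/def2-TZVP. On this step itself 18.4 kcal/mol with the median added gives 19.4 kcal/mol, 0.0 kcal/mol from the 19.4 kcal/mol at B3LYP-D3(BJ)/def2-TZVP: within that allowance; without the median added the miss is 1.0 kcal/mol; this step is one of the 117 steps counted.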